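The forecaster could see the drawn structures, the list of bonds that change, and the method that was going to be used. It could see no energy, no length and no bond order from the calculation. So the starting point is the same one a chemist has with a pencil and a sheet of paper.

The reactant is `C[CH2:2][C:5](O)(O)[CH:4]=O`. C5 carries two hydroxyl groups, the aldehyde carbon C4 and the methylene carbon C2, and C2 in turn carries a methyl group and the hydrogen H2. The products are `C[CH:2]=[C:5](O)O` and `O=[CH2:4]`. To get there, C2-H2 breaks, C4-H2 forms and C5-C4 breaks, while C5-C2 rises to a double bond. The reacting atoms C2, H2, C4 and C5 form a ring of four atoms at the transition state.

The forecaster reasoned that a hydrogen bridging two carbons in so tight a ring could not reach both of them well. It expected such a shift, tied to the cleavage of a carbon-carbon bond, to cost a great deal of energy. It also thought that the oxygen lone pairs on C5 would stabilise the developing double bond, and that the carbonyl oxygen on C4 would do the same for the departing fragment. The methyl group on C2 was thought to help the new alkene as well. These effects should bring the barrier down from that of a plain hydrocarbon analogue, in the forecaster's view.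

On geometry, the forecaster argued that H2 could reach C4 only once C4 had pulled away from C5. It therefore expected C5-C4 to be strongly stretched at the saddle point, and it expected C4-H2 to be still rather long. The forecaster concluded that a cleavage so advanced should put the transition state on the late side.

Now to the optimised saddle point, beginning with the bond that carries the hydrogen to its new home. The new bond to hydrogen appears with C4-H2 measuring 1.23 Å at the transition state, against C4-H2 measuring 1.11 Å at the product end of the path. The blind forecast of 1.40 Å for C4-H2 at the transition state was 0.17 Å too long. The bond that H2 leaves starts with C2-H2 measuring 1.10 Å at the reactant end of the path and reaches C2-H2 measuring 1.65 Å at the transition state. The carbon-carbon bond comes next: the reactant minimum has C5-C4 measuring 1.54 Å at the reactant end of the path, and the saddle point has C5-C4 measuring 1.65 Å at the transition state. For this distance, the forecast of 2.05 Å for C5-C4 was 0.40 Å too long.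

Lengths say where the atoms are; bond orders say how much bonding is left. A word on conventions: the bond orders are of Wiberg's kind, in the IAO basis and the charges are IAO charges, at B3LYP-D3(BJ)/def2-SVP. In the four-membered ring the calculation finds a bond order of 0.63 for C4-H2 at the transition state and a bond order of 0.24 for C2-H2. Beside them stand a bond order of 0.71 for C5-C4 and a bond order of 1.04 for C5-C2. Counted as progress, C4-H2 has covered 69% of the way to its product bond order, and C2-H2 has covered 75% of the way to its product bond order. For the carbon-carbon bond, C5-C4 has covered 24% of the way to its product bond order. As for the sequence, along the path C4-H2 changes before C5-C4, and along the path C5-C4 lags behind C2-H2. Over the whole set, the three forming and breaking bonds have made 56% of their change in bond order on average at the transition state. On the place of the saddle point along the path, the blind forecast that the transition state would be late does not hold: the transition state is central.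

What remains is the cost of the climb. For the energies, the level is ωB97M-V/def2-TZVP//B3LYP-D3(BJ)/def2-SVP in the gas phase and the energies are given in electronic energy, unless something else is named; a barrier is counted from the minimum at the reactant end of the path. The two ends of the path are separated by a reaction energy of 26.4 kcal/mol in electronic energy between the minima at the two ends of the path at ωB97M-V/def2-TZVP//B3LYP-D3(BJ)/def2-SVP in the gas phase. Two other functionals were tried on the same geometries: one yields a barrier in electronic energy above the minimum at the reactant end of the path at B3LYP-D3(BJ)/def2-SVP in the gas phase that comes to 66.4 kcal/mol. The other yields a barrier in electronic energy above the minimum at the reactant end of the path at M06-2X/def2-TZVP//B3LYP-D3(BJ)/def2-SVP in the gas phase that comes to 69.1 kcal/mol. The reference method arrives at a barrier in electronic energy above the minimum at the reactant end of the path at ωB97M-V/def2-TZVP//B3LYP-D3(BJ)/def2-SVP in the gas phase that comes to 69.3 kcal/mol. The blind forecast of 66.0 kcal/mol for the barrier in electronic energy above the minimum at the reactant end of the path at ωB97M-V/def2-TZVP//B3LYP-D3(BJ)/def2-SVP in the gas phase was 3.3 kcal/mol too low.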